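`C/[CH:3]=[CH:9]/[CH-:5][N+:4](c1ccc(C#N)cc1)=[CH2:6]>>C[C@H:3]1[CH2:6][N:4](c2ccc(C#N)cc2)[CH:5]=[CH:9]1`

`C[N+:4](=[CH2:6])[CH-:5]/[CH:9]=[CH:3]/C>>C[N:4]1[CH2:6][C@@H:3](C)[CH:9]=[CH:5]1`

As drawn, from left to right, either reaction is a 1,5-electrocyclisation of a C-vinyl azomethine ylide.

What stays the same in both reactions is a chain of five atoms, C6, N4, C5, C9 and C3, with a methylene end at C6 and a methyl group on C3. Each reactant is drawn with a formal positive charge on N4, a formal negative charge on C5, and double bonds at N4-C6 and C9-C3. One new bond is drawn: C6-C3 forms, joining the two ends of the chain. C5-C9 rises to a double bond, while N4-C6 and C9-C3 each drops to a single bond. The one group that is changed sits on N4, the atom between C5 and C6. The 4-cyanophenyl member carries a phenyl ring there, with a cyano group at the ring position opposite the nitrogen; the methyl member carries a methyl group. N4 gains no bond and loses none, and it is bonded directly to C6, the atom at one end of the new bond. Each product is neutral: a five-membered ring of N4, C5, C9, C3 and C6, with the changed group still on N4 and with C3 a stereocentre as drawn.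

Both members' barriers are counted from the reactant at its lowest located minimum; one set of geometries, from B3LYP-D3(BJ)/def2-SVP, serves both kinds of energy, and the harmonic frequencies come from there too; a gap is called only where it is larger than 1.0 kcal/mol; the barriers are given at B3LYP-D3(BJ)/def2-SVP, in the gas phase, all of them; the free energies are for 298.15 K, each molecule taken as an ideal gas at 1 atm.

In electronic energy the calculation gives 8.4 kcal/mol for the 4-cyanophenyl member and 11.5 kcal/mol for the methyl member; the gap is 3.1 kcal/mol, and the lower barrier is the 4-cyanophenyl member's.

The 4-cyanophenyl member's barrier stands at 9.6 kcal/mol and the methyl member's at 12.2 kcal/mol in free energy: the two lie 2.6 kcal/mol apart, and the 4-cyanophenyl member has the lower barrier.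

The barriers move by +1.2 kcal/mol for the 4-cyanophenyl member and by +0.7 kcal/mol for the methyl member between electronic energy and free energy; the gap between the two, counted as the methyl member's barrier less the 4-cyanophenyl member's, changes from +3.1 kcal/mol to +2.6 kcal/mol, by 0.5 kcal/mol.

With 141 pairs of 99 reactions of this class counted, the median size of a barrier's move is 0.3 kcal/mol, that of a gap's move 0.3 kcal/mol; 0.5 kcal/mol or less is the move of eight gaps in ten; the order that is called in electronic energy, in 72 pairs, stands in free energy in 69, is turned round in none and is too close to call in 3; the count takes in this pair too.

If a further pair of this class is in question, the gap in electronic energy carries over to free energy as it is, within 0.5 kcal/mol in eight cases of ten; the barriers themselves move no further in this class: 0.3 kcal/mol in the median against 0.3 kcal/mol; how true the harmonic treatment is lies outside these numbers.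

Here the gap moves by 0.5 kcal/mol, which is within the allowance of 0.5 kcal/mol; the 4-cyanophenyl member has the lower barrier in electronic energy and in free energy alike: the order holds.

How often such an estimate holds was counted on some computed cases of the class; for further cases it may hold less often.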